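On the left of `C[C:8](C)([S@@+:1]([CH2-:9])[c:3]1ccccc1Cl)[CH3:4]>>Clc1cccc[c:3]1[S:1][CH3:9].C[C:8](C)=[CH2:4]`, S1 bears a positive charge and three carbon groups: the methylene carbon C9, which bears a negative charge; the ring carbon C3 of a benzene ring with a chlorine on the neighbouring ring position; and C8, which bears two methyl groups and a third methyl carbon, C4, with H4 among its hydrogens. The step drawn here, read from left to right, is an alpha',beta elimination of a free sulfonium ylide over five centres, the ylide carbon taking the beta hydrogen, giving an alkene and a sulfide. The starting material is a single molecule, with its two opposite charges on the neighbouring atoms S1 and C9. On the right stand two neutral molecules. One is the sulfide, in which S1 is bonded to C3 and C9, and C9 is a methyl carbon with three hydrogens. The other is the alkene, with two methyl groups on C8 and two hydrogens on C4. H4 passes from C4 to C9: the H4-C4 bond is lost and the H4-C9 bond is new. The C8-S1 bond breaks. C4-C8 rises to a double bond. S1 is drawn as a stereocentre on the left; on the right it has two carbon partners and no charge. A reaction energy is the difference between the separate, relaxed molecules of the two sides; the comparison is of electronic energies in the gas phase; both levels are run on one set of geometries, from B3LYP-D3(BJ)/def2-SVP. For this step the calculation gives a reaction energy of -32.7 kcal/mol at B3LYP-D3(BJ)/def2-SVP and of -30.7 kcal/mol at ωB97M-V/def2-TZVP; the shift is +2.0 kcal/mol. In this class, with 62 steps counted, the same change of level shifts the reaction energy by +2.9 kcal/mol in the median, by +0.6 kcal/mol to +4.4 kcal/mol in eight of ten; this step is among those counted and lies inside that span. For a further step in this class, the reaction energy at ωB97M-V/def2-TZVP is estimated as the one at B3LYP-D3(BJ)/def2-SVP plus 2.9 kcal/mol; 2.3 kcal/mol is the margin, that span's farthest reach from its median; that margin is on the change of level alone; 2.3 kcal/mol of margin on a median of 2.9 kcal/mol is more than half: what carries to a further step is the direction of the shift more than its size. On this step: -32.7 kcal/mol plus 2.9 kcal/mol gives -29.8 kcal/mol; the calculation at ωB97M-V/def2-TZVP has -30.7 kcal/mol; the difference, 0.9 kcal/mol, is inside the margin; taken over unchanged, the value at B3LYP-D3(BJ)/def2-SVP would lie 2.0 kcal/mol from the one at ωB97M-V/def2-TZVP.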